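`C[CH:7]=[CH2:12].[H]/N=[C:4](/C)[NH2:13]>>[H]/N=[C:4](/C)[CH:7](C)[CH2:12][NH2:13]` is the first reaction on my page, and `C/[CH:1]=[C:10](\N)[CH2:8]C.[N:3]#[N:6]>>C[CH:1](/[N:3]=[N:6]\[H])/[C:10](N)=[CH:8]\C` is the second reaction. Between propene pushing into the carbon-nitrogen bond of acetamidine and dinitrogen picking up a carbon and a hydrogen from an amino alkene, how do the two barriers stand to each other in electronic energy and in free energy?

I read any scheme the same way: name what goes in, then walk the numbered atoms across the arrow and tick off each bond. Take the first reaction that way. Propene is a three-carbon alkene. C7 is the inner alkene carbon and bears the methyl group, C12 is the methylene end, and the double bond runs between them. Acetamidine is built round C4, which carries three things: a methyl group, a doubly bonded nitrogen with its hydrogen, and the amino nitrogen N13.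

Now across the arrow. C4-C7 forms, a new carbon-carbon bond. N13-C12 forms, so the amino group ends up on the methylene end of what was propene. C4-N13 breaks, which takes the amino group off the amidine carbon. C7-C12 drops to a single bond. All of this belongs to the same step, and the reacting atoms C4, C7, C12 and N13 form a ring of four atoms at the transition state.

The product keeps the doubly bonded nitrogen on C4, and that carbon now holds C7 where the amino group used to be. C7 keeps its methyl group and C12 holds the amino group. The alkene is gone. The amidine is gone too: the carbon that bore two nitrogens now bears one, so an imine stands at one end of the chain and a primary amine at the other. A synthetic chemist would call the whole thing an insertion, with the two alkene carbons slotted into the carbon-nitrogen bond.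

The second reaction has a different look on the page. The amino alkene is a five-carbon chain. C1 bears a methyl group and is joined by the double bond to C10. C10 bears the amino group. C8 is the methylene group next to C10, with a methyl group of its own, and H8 is the one of its hydrogens that gets picked out. Dinitrogen is N3 and N6, held by a triple bond.

Across the arrow, C1-N3 forms and N6-H8 forms. C8-H8 breaks, so the hydrogen passes from carbon to the outer nitrogen. C8-C10 rises to a double bond, C10-C1 drops to a single bond, and N3-N6 drops from a triple to a double bond. Those six changes sit in the same step, and the reacting atoms C1, C10, C8, H8, N6 and N3 form a ring of six atoms at the transition state.

The product carries a nitrogen-nitrogen double bond on C1, with the former H8 on the end nitrogen N6. The amino group stays on C10, and the alkene has walked one carbon along the chain, from C1 and C10 to C10 and C8.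

Side by side on the page, in the second reaction a hydrogen is among the atoms whose bonds form or break, in the first reaction none is; both start from two molecules and end as one; the two are paired because their electronic barriers lie within 5.0 kcal/mol, their heavy atoms within three, they share no molecule and are not of one class.

Look again at the drawings. In each reaction an alkene takes up the incoming atoms, and in each, two bonds form while one breaks. Nitrogen stands at the changing bonds in both. From there the pictures part. In the first reaction the group that travels is an amino group, and the alkene is used up. In the second reaction the atom that travels is a hydrogen, and an alkene is still there at the end. The ring at the transition state holds four atoms in the first reaction and six atoms in the second reaction.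

Each barrier is counted from the separated molecules; all stand at ωB97M-V/def2-TZVP on geometries from B3LYP-D3(BJ)/def2-SVP in the gas phase. Zero-point and thermal terms come from a frequency calculation at B3LYP-D3(BJ)/def2-SVP, at 298.15 K.

The barrier of the first reaction, kind by kind, in kcal/mol: 66.8 (electronic energy), 68.1 (with zero-point energy), 67.0 (enthalpy), 80.7 (free energy, harmonic, 1 atm), 78.9 (free energy, low modes after Grimme, 1 M).

The second reaction's barrier in kcal/mol: electronic energy 65.9; with zero-point energy 65.9; enthalpy 64.6; free energy (harmonic, 1 atm) 76.3; free energy (low modes after Grimme, 1 M) 74.3.

At 298.15 K a move of the standard state from 1 atm to 1 M takes 1.9 kcal/mol (RT ln 24.46) off both free-energy barriers: two molecules become one saddle point in each reaction. What is left of the last step once the standard state is set aside, +0.1 in the first reaction and -0.1 kcal/mol in the second, is the low modes' treatment after Grimme.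

The two barriers, within 1.0 kcal/mol of each other in electronic energy, lie 4.6 kcal/mol apart in free energy (low modes after Grimme, 1 M), the first reaction's the higher. Zero-point energy gives +1.3, the step to enthalpy +0.2, the step to free energy +2.0 and the last step +0.2 kcal/mol to the first reaction's barrier less the second's: in sum +3.7 kcal/mol, from +0.9 kcal/mol in electronic energy to +4.6 kcal/mol in free energy (low modes after Grimme, 1 M); a plus raises the first reaction's barrier against the second's. Of the four steps the step to free energy moves the gap most; that step leads in 42 of every 100 pairs of this kind (a hydrogen at the changing bonds in one reaction alone; both from two molecules to one) chosen as this one is, computed alike, in which one step leads at all. From enthalpy to free energy (harmonic, 1 atm) the first reaction's barrier shifts by +13.7 and the second reaction's by +11.7 kcal/mol; 2.0 kcal/mol lies between the two steps, and the higher one is the first reaction's. The first reaction's step from enthalpy to free energy (harmonic, 1 atm), +13.7 kcal/mol, by its parts: +10.6 from translation, +5.5 from rotation, -2.4 kcal/mol from vibrations. The second reaction's step from enthalpy to free energy (harmonic, 1 atm), +11.7 kcal/mol, by its parts: +10.5 from translation, +2.5 from rotation, -1.3 kcal/mol from vibrations. From the motion of whole molecules (translation and rotation) come 3.1 kcal/mol between the two steps, and 1.1 kcal/mol of that is taken back by the vibrations; in 82 of 100 pairs of this kind in which this step leads the larger of the two differences comes from the motion of whole molecules. As in 67 of 100 pairs of this kind, the reaction with a hydrogen among the atoms whose bonds form or break has the lower zero-point step; this share is counted over all pairs of the kind, and asks only which zero-point step is the lower.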